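The drawn structures already mark out the reacting atoms. In `CO[c:5]1o[cH:3][cH:9][cH:2]1` a methoxy group sits on C5, beside the ring oxygen. C3, the carbon on the other side of that oxygen, carries a hydrogen, as do the two ring carbons C2 and C9 between them. In `c1coc(C[CH:6]=[O:7])n1` the carbonyl carbon C6 carries a hydrogen and a methylene group, and that methylene links it to an oxazole ring. O7 is the other end of the carbonyl.

The carbonyl can add across the furan termini in two ways, and each way is reached by an endo and an exo path. In the ortho paths C5-C6 and C3-O7 form. That pair of bonds leads to `CO[C@:5]12[CH:2]=[CH:9][C@H:3]([O:7][C@@H:6]1Cc1ncco1)O2` on the endo ortho path and to `CO[C@:5]12[CH:2]=[CH:9][C@H:3]([O:7][C@H:6]1Cc1ncco1)O2` on the exo ortho path. In the meta paths C3-C6 and C5-O7 form instead. That pair leads to `CO[C@:5]12[CH:2]=[CH:9][C@H:3](O1)[C@H:6](Cc1ncco1)[O:7]2` on the exo meta path and to `CO[C@@:5]12[CH:2]=[CH:9][C@@H:3](O1)[C@H:6](Cc1ncco1)[O:7]2` on the endo meta path. Two bonds form on every path. C6-O7 drops to a single bond, C5-C2 and C9-C3 each drop to a single bond, and C2-C9 rises to a double bond. At each transition state the reacting atoms form a ring of six atoms.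

The forecaster reasoned that the methoxy group on C5 would make C3 the most nucleophilic carbon of the furan. It reasoned that C5 would be the carbon best able to bear positive charge. The forecaster thought that C6 would be the electrophilic end of the carbonyl and that O7 would be its nucleophilic end. The forecaster reasoned that C3-C6 would dominate the barrier and that O7 on C5 would give a strongly stabilised carbon. The ortho paths were expected to be mismatched at both ends. The forecaster expected that both ortho paths would lie above both meta paths. The forecaster reasoned that tucking the oxazolylmethyl group under the furan would cost energy in the endo arrangement. The forecaster expected that the exo path would lie below the endo path within each pair.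

Energies are given in electronic energy at ωB97M-V/def2-TZVP//B3LYP-D3(BJ)/def2-SVP in the gas phase and a barrier is counted from the separated molecules, unless something else is named. The blind forecast that the barriers would rise in the order the exo meta path, the endo meta path, the exo ortho path and the endo ortho path does not hold: in rising order of the barrier in electronic energy above the separated molecules at ωB97M-V/def2-TZVP//B3LYP-D3(BJ)/def2-SVP in the gas phase: the endo meta path, 10.9 kcal/mol; the exo meta path, 12.3 kcal/mol; the endo ortho path, 21.1 kcal/mol; the exo ortho path, 23.9 kcal/mol.

The transition states can now be taken in turn. Bond orders are Wiberg bond orders in the IAO basis, at B3LYP-D3(BJ)/def2-SVP. In the ortho pair, the optimised structure of the endo arrangement has C5-C6 at 1.90 Å and C3-O7 at 2.01 Å at the transition state of the endo ortho path, and the two forming bonds have made 50% of their change in bond order on average. The exo arrangement has C5-C6 at 1.89 Å and C3-O7 at 2.04 Å at the transition state of the exo ortho path, and the two forming bonds have made 49% of their change in bond order on average. In the meta pair, the exo arrangement has C3-C6 at 1.82 Å and C5-O7 at 2.17 Å at the transition state of the exo meta path, and the two forming bonds have made 46% of their change in bond order on average. The endo arrangement has C3-C6 at 1.80 Å and C5-O7 at 2.16 Å at the transition state of the endo meta path, and the two forming bonds have made 48% of their change in bond order on average.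

Within the meta pair, the endo meta path is favoured over the exo meta path, of the paths computed. The barrier in electronic energy above the separated molecules at ωB97M-V/def2-TZVP//B3LYP-D3(BJ)/def2-SVP in the gas phase of the endo meta path lies 1.4 kcal/mol below that of the exo meta path. Set against the ortho pair, the same path gives two further gaps. The barrier in electronic energy above the separated molecules at ωB97M-V/def2-TZVP//B3LYP-D3(BJ)/def2-SVP in the gas phase of the endo meta path lies 10.2 kcal/mol below that of the endo ortho path. The barrier in electronic energy above the separated molecules at ωB97M-V/def2-TZVP//B3LYP-D3(BJ)/def2-SVP in the gas phase of the endo meta path lies 13.0 kcal/mol below that of the exo ortho path.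

What sets these saddle points apart? As to their place along the path, the transition state is central in all four paths. Which of the two forming bonds has moved further on each path? For the ortho pair, C5-C6 is further along than C3-O7 at the transition state of the endo ortho path, and at the transition state of the exo ortho path, C3-O7 is less advanced than C5-C6. For the meta pair, at the transition state of the exo meta path, C5-O7 is less advanced than C3-C6, and at the transition state of the endo meta path, C3-C6 is further along than C5-O7. How evenly do the two forming bonds share the change? In rising order of the synchronicity at the transition state: the exo meta path, 0.57, and the endo meta path, 0.58, about the same; the exo ortho path, 0.78, and the endo ortho path, 0.81, about the same.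

The two sides of each path can also be compared. In rising order of the reaction energy in electronic energy between the separate, relaxed molecules of the two sides at ωB97M-V/def2-TZVP//B3LYP-D3(BJ)/def2-SVP in the gas phase: the endo meta path, -8.9 kcal/mol, and the exo meta path, -8.9 kcal/mol, about the same; the exo ortho path, -4.1 kcal/mol, and the endo ortho path, -3.3 kcal/mol, about the same. Does the reaction energy go along with the barrier here?

Among the four paths, in every pair that differs in both, the lower barrier in electronic energy above the separated molecules at ωB97M-V/def2-TZVP//B3LYP-D3(BJ)/def2-SVP in the gas phase goes with the lower reaction energy between the separate, relaxed molecules of the two sides; in two further pairs the barrier differs though the reaction energy does not.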